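`C[C:5]1([C:8](=O)C2CCC2)[CH:6]=[CH:7][CH:4]=[CH:3]1`

Let us start at C5, the one saturated carbon of the five-membered ring as drawn. C5 carries a methyl group and the acyl carbon C8, and C8 in turn holds the ketone oxygen and a cyclobutane ring. The two ring neighbours of C5 are C6 and C3. Each of these holds one hydrogen and stands in a ring double bond, C6 to C7 on one side and C3 to C4 on the other.

We write the change on the board: `C[C:5]1([C:8](=O)C2CCC2)[CH:6]=[CH:7][CH:4]=[CH:3]1>>C[C:5]1=[CH:3][CH:4]=[CH:7][C@@H:6]1[C:8](=O)C1CCC1`. As drawn, from left to right, this step is a [1,5]-sigmatropic shift of an acyl group around a cyclopentadiene ring.

Reading across the arrow, C8-C6 forms and C8-C5 breaks. C5 and C6 are directly bonded, so the acyl carbon changes partner between adjacent ring atoms. In the ring, C5-C3 rises to a double bond and C7-C4 rises to a double bond. C6-C7 drops to a single bond and C4-C3 drops to a single bond. On the right-hand side, C5 keeps its methyl group and C6 is the saturated ring carbon, holding one hydrogen and C8.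

How high is the pass between these two structures? How far does that number differ from level to level? And what separates the two ends of the step?

The saddle point and the minima on both sides are optimised at B3LYP-D3(BJ)/def2-SVP, and each other level we bring in is a single point on those geometries. For the energies, here the level is B3LYP-D3(BJ)/def2-SVP in the gas phase, energies are told in electronic energy and a barrier is measured from the reactant at its lowest located minimum, save where something else is named.

We take the three other levels one at a time, beginning with the shifts. In electronic energy in the gas phase, the change from B3LYP-D3(BJ)/def2-SVP to B3LYP/6-31G(d)//B3LYP-D3(BJ)/def2-SVP moves the barrier, counted from the reactant at its lowest located minimum, by 0.3 kcal/mol: the two values count as about the same. Next, in electronic energy in the gas phase, the change from B3LYP-D3(BJ)/def2-SVP to ωB97M-V/def2-TZVP//B3LYP-D3(BJ)/def2-SVP raises the barrier, counted from the reactant at its lowest located minimum, by 2.8 kcal/mol. For the third of them, in electronic energy in the gas phase, the change from B3LYP-D3(BJ)/def2-SVP to ωB97X-D/6-311+G(d,p)//B3LYP-D3(BJ)/def2-SVP raises the barrier, counted from the reactant at its lowest located minimum, by 2.5 kcal/mol.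

Now the heights themselves, starting from our reference. The acyl shift on the optimised path has a barrier of 26.1 kcal/mol above the reactant at its lowest located minimum, in electronic energy at B3LYP-D3(BJ)/def2-SVP in the gas phase. The calculation then gives a barrier of 25.8 kcal/mol above the reactant at its lowest located minimum, in electronic energy at B3LYP/6-31G(d)//B3LYP-D3(BJ)/def2-SVP in the gas phase. Next in the row stands a barrier of 28.9 kcal/mol above the reactant at its lowest located minimum, in electronic energy at ωB97M-V/def2-TZVP//B3LYP-D3(BJ)/def2-SVP in the gas phase. The row closes with a barrier of 28.6 kcal/mol above the reactant at its lowest located minimum, in electronic energy at ωB97X-D/6-311+G(d,p)//B3LYP-D3(BJ)/def2-SVP in the gas phase.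

Then the two ends of the step, taken in the same order of levels. Our reference pair of minima has a reaction energy that comes to -2.8 kcal/mol between the reactant and the product, each at its lowest located minimum, in electronic energy at B3LYP-D3(BJ)/def2-SVP in the gas phase. The same pair then shows a reaction energy that comes to -3.5 kcal/mol between the reactant and the product, each at its lowest located minimum, in electronic energy at B3LYP/6-31G(d)//B3LYP-D3(BJ)/def2-SVP in the gas phase. We write beside it a reaction energy that comes to -2.2 kcal/mol between the reactant and the product, each at its lowest located minimum, in electronic energy at ωB97M-V/def2-TZVP//B3LYP-D3(BJ)/def2-SVP in the gas phase. The board ends with a reaction energy that comes to -2.8 kcal/mol between the reactant and the product, each at its lowest located minimum, in electronic energy at ωB97X-D/6-311+G(d,p)//B3LYP-D3(BJ)/def2-SVP in the gas phase.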